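`[Cl:7][C:6][Cl:9].CC[C:4]#[C:1]C(C)=O`

An ethyl group sits on C4 and an acetyl group on C1, the two carbons of the triple bond in the alkyne, and two chlorine atoms, Cl7 and Cl9, sit on C6, the carbene carbon: `[Cl:7][C:6][Cl:9].CC[C:4]#[C:1]C(C)=O>>CC[C:4]1=[C:1](C(C)=O)[C@@:6]1([Cl:7])[Cl:9]`. As drawn, from left to right, this step is an addition of a singlet carbene to an alkyne (a cyclopropene forms). The left side holds two separate molecules: dichlorocarbene, in which C6 has two neighbours, and an open-chain alkyne of six carbons with a ketone carbonyl group in its acetyl group. The right side holds one molecule, a cyclopropene, with a three-membered ring of C1, C4 and C6. Two bonds are new on the product side, C6-C4 and C6-C1, and both end at the former carbene carbon, which has four neighbours in the product. Of the three bonds between C4 and C1 one is gone, and C4-C1 stands as the double bond of the ring. The atom next to C4 outside the ring is the methylene carbon of the ethyl group; the atom next to C1 outside the ring is the carbonyl carbon, which bears a methyl group and a doubly bonded oxygen. None of the three ring atoms bears a hydrogen. The comparison is of electronic energies in the gas phase; reaction energies are differences between the separate, relaxed molecules of the two sides; one set of geometries, optimised at B3LYP-D3(BJ)/def2-SVP, serves both levels. From B3LYP-D3(BJ)/def2-SVP to ωB97M-V/def2-TZVP this step's reaction energy goes from -73.4 kcal/mol to -68.2 kcal/mol; the shift is +5.2 kcal/mol. Among the 239 steps counted for this class, shifts run from +5.0 kcal/mol to +7.3 kcal/mol in eight cases of ten, with a median of +6.1 kcal/mol; this step, one of those counted, lies inside that span. For a further step in this class, the reaction energy at ωB97M-V/def2-TZVP is estimated as the one at B3LYP-D3(BJ)/def2-SVP plus 6.1 kcal/mol; 1.2 kcal/mol is the margin, that span's farthest reach from its median; what the margin covers is the shift's spread among the counted steps, not the error of either level. This step by the rule: -73.4 kcal/mol plus 6.1 kcal/mol comes to -67.3 kcal/mol; at ωB97M-V/def2-TZVP the calculation gives -68.2 kcal/mol, 0.9 kcal/mol away, inside the margin.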